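How does the step `COc1ccc([c:5]c1N(C(c1sccc1)=O)C[CH:4]=[CH2:3])-c1nc2ccccc2[nH]1>>O=C(N1c2c(OC)ccc([c:5]2[CH2:3][CH:4]C1)-c1[nH]c2c(n1)cccc2)c1sccc1` work, and how high is its barrier?

Let us take the bonds in turn. One new bond forms, C3-C5, and no bond breaks in this step. C5 is the aryl radical carbon, and C3 is the terminal methylene carbon of the allyl group. C3-C4 becomes a single bond, and in the product as drawn the unpaired electron stands on C4. As drawn, the step is an attack of an aryl radical on an allyl group that closes a six-membered ring.

Now look at the neighbours. C5 stands on the benzene ring between the carbon that carries the benzimidazole group and the carbon that carries the nitrogen. That nitrogen holds the allyl group through its methylene carbon, and it also holds a thiophene carbonyl group. The methoxy group stands on the next ring carbon along from the nitrogen-bearing one.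

This leaves two questions about geometry. How close are C3 and C5 at the saddle? And how much has the C3-C4 double bond changed there?

In the reactant, the double bond shows C3-C4 measuring 1.33 Å at the path's start. The transition state has C3-C5 of length 2.32 Å in the transition state, beside C3-C4 at 1.35 Å at the transition state. In the product, the optimised structure shows a C3-C5 separation of 1.51 Å at the product end of the path, with C3-C4 at 1.49 Å at the product end of the path.

How high, then, is the barrier? For the energies, the scale is gas-phase free energy (1 atm, 298 K, low modes after Grimme), from the starting minimum. Behind both energies and geometries stands OrbMol v2, a neural network potential. The computation finds a 5.2 kcal/mol barrier for this step. And where does the step finish? It carries a reaction energy that comes to -34.2 kcal/mol from one end of the path to the other. The barrier comes from a single initial conformer. The potential aims to copy ωB97M-V with def2-TZVPD.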